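`O=[C:3]1[CH2:6][CH:4]=[CH:8][C@H:5](C2CCCC2)[O:7]1>>O=[C:3]=[O:7].C1CCC(/[CH:5]=[CH:8]\[CH:4]=[CH2:6])C1`

`O=[C:3]1[CH2:6][CH:4]=[CH:8][C@@H:5](c2ccccn2)[O:7]1>>O=[C:3]=[O:7].c1ccc(/[CH:5]=[CH:8]\[CH:4]=[CH2:6])nc1`

Read from left to right, both reactions drawn here are of one class: each is a retro-hetero-Diels-Alder loss of carbon dioxide from a 3,6-dihydro-2-pyranone to a diene.

Same in both, the cyclopentyl member and the 2-pyridyl member: the starting molecule is a six-membered cyclic ester with one carbon-carbon double bond in the ring. Going round the ring: carbonyl carbon C3, methylene carbon C6, alkene carbons C4 and C8, substituted carbon C5, ring oxygen O7, then back to C3. Two bonds break, C6-C3 and C5-O7, and no new bond forms between atoms that start out unbonded. The remaining changes are in bond type. C6-C4 rises to a double bond, C8-C5 rises to a double bond, and O7-C3 rises to a double bond, while C4-C8 drops to a single bond.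

The one group that differs is the substituent on C5. In the cyclopentyl member it is a saturated five-membered carbon ring. In the 2-pyridyl member it is a pyridine ring, attached through the carbon next to its nitrogen. Either way, the group sits directly on a reacting atom: C5 is one end of the breaking C5-O7 bond. Each reaction gives carbon dioxide, which holds C3 and O7, and a diene with the chain C5, C8, C4, C6, drawn cis across C8-C5 and carrying the group on C5.

The level and the medium stay the same throughout: B3LYP-D3(BJ)/def2-SVP, in the gas phase; the two barriers have the same kind of zero: the reactant at its lowest located minimum; no structure is optimised anew for the other kind of energy: geometries and harmonic frequencies are those of B3LYP-D3(BJ)/def2-SVP; no lower barrier is named where the two lie within 1.0 kcal/mol; zero-point-corrected means that the zero-point energy of the harmonic vibrations is added to the electronic energy.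

In electronic energy, the cyclopentyl member has a barrier of 43.4 kcal/mol and the 2-pyridyl member one of 40.1 kcal/mol, a gap of 3.3 kcal/mol with the 2-pyridyl member as the lower.

The barriers in the zero-point-corrected energy are 40.8 kcal/mol for the cyclopentyl member and 37.7 kcal/mol for the 2-pyridyl member, a gap of 3.1 kcal/mol with the 2-pyridyl member as the lower.

Going from electronic energy to the zero-point-corrected energy, the barrier of the cyclopentyl member moves by -2.6 kcal/mol, that of the 2-pyridyl member by -2.4 kcal/mol; the gap between the two, counted as the 2-pyridyl member's barrier less the cyclopentyl member's, changes from -3.3 kcal/mol to -3.1 kcal/mol, by 0.2 kcal/mol.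

Among 387 counted pairs that 306 reactions of the class form, by size, the median move is 2.5 kcal/mol for a barrier and 0.1 kcal/mol for a gap, and eight gaps of ten move by 0.4 kcal/mol or less; 267 of the pairs have a gap that is called in electronic energy: in the zero-point-corrected energy the order is kept in 257 of these, turned round in none and too close to call in 10; this pair is among those counted.

For a further pair of this class, what the gap is in electronic energy serves as the estimate in the zero-point-corrected energy, and eight of ten stay within 0.4 kcal/mol of that; the barriers themselves move at least twice as far: 2.5 kcal/mol in the median against 0.1 kcal/mol; what is counted is what the change of the kind of energy does to a pair's gap, not the error of the harmonic treatment.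

This pair's gap moves by 0.2 kcal/mol, within the allowance of 0.4 kcal/mol; the pair's order holds: the 2-pyridyl member has the lower barrier in electronic energy and in the zero-point-corrected energy.

How often such an estimate holds was counted on some computed cases of the class; for further cases it may hold less often.

Outside that comparison, on the same geometries, the more reliable ωB97M-V/def2-TZVP gives electronic barriers of 49.7 kcal/mol for the cyclopentyl member and 48.7 kcal/mol for the 2-pyridyl member. By those values the two barriers are too close to rank. With zero-point energy, by the same corrections as above, they become 47.1 kcal/mol for the cyclopentyl member and 46.3 kcal/mol for the 2-pyridyl member, so there the two barriers are too close to rank.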